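`CC[NH+:9](CC)[BH3-:5].C[CH:3]=[O:4]>>CC[N:9](CC)[BH2:5].C[CH2:3][OH:4]`

`COC[NH+:9](COC)[BH3-:5].C[CH:3]=[O:4]>>COC[N:9](COC)[BH2:5].C[CH2:3][OH:4]`

Taken from left to right as drawn, the one reaction is a transfer of two hydrogens from an amine borane to a carbonyl group and so is the other.

The single change between the two structures is the group on N9: the ethyl member carries two ethyl groups there, the methoxymethyl member two methoxymethyl groups. On the left-hand side of each reaction stand acetaldehyde, with its C3-O4 double bond, and an amine borane in which N9 bears H9 and a positive formal charge, while B5 bears H5 and a negative formal charge. On the right-hand side stand ethanol and an aminoborane in which N9 and B5 carry no formal charge. Two bonds are new on the right-hand side, H9-O4 and H5-C3, and two are gone, H9-N9 and B5-H5; C3-O4 drops to a single bond. On both sides of both reactions each varied group is bonded to N9 through its own carbon, and N9 is an atom whose bonds change. The same group stands next to B5, the neighbour of N9. The oxygen of each methoxymethyl group is one carbon removed from N9. C3 and O4 belong to the other molecule on the left-hand side and on the right-hand side alike.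

Reaction energies are ranked with their signs, the more negative being the lower, and not ranked at 1.0 kcal/mol or less apart; the same structures, optimised at B3LYP-D3(BJ)/def2-SVP, are used for both kinds of energy, and the harmonic frequencies come from that level; the level B3LYP-D3(BJ)/def2-SVP and the gas phase are common to the four reaction energies; a reaction energy is, for both members, the difference between the separate, relaxed molecules of the two sides, left-hand side subtracted from right-hand side; each free energy is that of ideal gases at 1 atm and 298.15 K.

In electronic energy the ethyl member shows a reaction energy of -19.1 kcal/mol, the methoxymethyl member one of -20.8 kcal/mol: a difference of 1.7 kcal/mol, and the methoxymethyl member lies lower.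

Taken in free energy, the reaction energy is -16.8 kcal/mol in the ethyl member's case and -19.4 kcal/mol in the methoxymethyl member's; the difference comes to 2.6 kcal/mol, and the lower value belongs to the methoxymethyl member.

Run the methoxymethyl member's reaction forwards and the ethyl member's backwards, on paper: the energy of that exchange is the methoxymethyl member's reaction energy less the ethyl member's.

As the kind of energy changes, the ethyl member's reaction energy shifts by +2.3 kcal/mol, the methoxymethyl member's by +1.4 kcal/mol; that takes the difference from -1.7 kcal/mol to -2.6 kcal/mol: a change of 0.9 kcal/mol.

The count for this class covers 271 pairs built from 249 reactions: this change of the kind of energy shifts a reaction energy by 2.0 kcal/mol and the difference within a pair by 0.4 kcal/mol, median sizes; in eight pairs out of ten the difference changes by at most 0.8 kcal/mol; 198 pairs can be ranked in electronic energy, and in free energy the ranking is unchanged in 184, reversed in none and lost, as too close, in 14; this pair was itself counted.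

For one more pair from the class, the difference in electronic energy serves as the estimate in free energy, to within 0.8 kcal/mol eight times out of ten; in 184 of the 198 ranked pairs the lower member stays the same; for a single reaction energy the median shift is 2.0 kcal/mol, two times the difference's 0.4 kcal/mol or more; what is measured is the change of the kind of energy, not the error of the harmonic treatment.

This pair's own difference changes by 0.9 kcal/mol between the two settings, outside the rule's 0.8 kcal/mol; the methoxymethyl member stays the lower member, in electronic energy and in free energy.

How often such an estimate holds was counted on some computed cases of the class; for further cases it may hold less often.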